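Let us start from what is drawn. The reactant is `Clc1cccc(/[CH:8]=[CH:3]\[O:9][CH2:7][CH:1]=[CH2:5])c1`. C8 carries the chlorophenyl ring, with the chlorine meta to the point of attachment, and C8 is double-bonded to C3. C3 is bonded to O9, O9 to the methylene C7, and C7 to an unsubstituted vinyl group, C1 and C5. The product is `Clc1cccc([C@H:8]([CH2:5][CH:1]=[CH2:7])[CH:3]=[O:9])c1`. Reading one against the other, C8-C5 forms and O9-C7 breaks. C3-O9 rises to a double bond, and C7-C1 rises to a double bond. C8-C3 drops to a single bond, and C1-C5 drops to a single bond. The reacting atoms close a ring of six atoms at the transition state, and its shape is a chair.

What would we say before any number? The forecaster reasoned that the aryl ring would give up its conjugation with the enol double bond on the way up, which should add to the barrier of an unsubstituted parent. It thought that the same ring could steady the character developing at C8, which should give some of that back. The remote chlorine was expected to matter hardly at all. The forecaster argued that the cis enol ether should cost something extra in the chair. For the reaction energy, the forecaster expected a clear release from making a carbonyl group, and it expected the lost aryl conjugation to trim that release.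

Now we need a convention: energies are given in electronic energy at ωB97M-V/def2-TZVP//B3LYP-D3(BJ)/def2-SVP in the gas phase, unless something else is named, and a barrier is counted from the reactant at its lowest located minimum. For this chair the calculation finds a 31.3 kcal/mol barrier in electronic energy above the reactant at its lowest located minimum at ωB97M-V/def2-TZVP//B3LYP-D3(BJ)/def2-SVP in the gas phase. On the height of the saddle point, the blind forecast of 31.0 kcal/mol for the barrier in electronic energy above the reactant at its lowest located minimum at ωB97M-V/def2-TZVP//B3LYP-D3(BJ)/def2-SVP in the gas phase was 0.3 kcal/mol too low, which counts as a hit. The blind forecast of -18.0 kcal/mol for the reaction energy in electronic energy between the separate, relaxed molecules of the two sides at ωB97M-V/def2-TZVP//B3LYP-D3(BJ)/def2-SVP in the gas phase was 2.3 kcal/mol too low.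

That is one way to quote the barrier, and we can walk through the other kinds of energy. Zero-point energy is the vibrational energy that a molecule keeps even in its lowest vibrational state. Once we include it, going from electronic energy to electronic energy with zero-point energy at B3LYP-D3(BJ)/def2-SVP in the gas phase lowers the barrier, counted from the reactant at its lowest located minimum, by 1.4 kcal/mol. One rung on, going from electronic energy to enthalpy at B3LYP-D3(BJ)/def2-SVP in the gas phase lowers the barrier, counted from the reactant at its lowest located minimum, by 1.9 kcal/mol. With the entropy term in place, going from electronic energy to free energy (harmonic, 1 atm) at B3LYP-D3(BJ)/def2-SVP in the gas phase moves the barrier, counted from the reactant at its lowest located minimum, by 0.4 kcal/mol, which counts as about the same. Finally we change the treatment of the low modes and the standard state, and we write on the board a 31.0 kcal/mol barrier in free energy (low modes after Grimme, 1 M) above the reactant at its lowest located minimum at ωB97M-V/def2-TZVP//B3LYP-D3(BJ)/def2-SVP in the gas phase.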